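Question: which bonds change in `[CH3:3][OH:1].CC(C)[N:4]=[CH2:9]>>[CH2:3]=[O:1].CC(C)[NH:4][CH3:9]`, and how is the barrier of this step to be read, for this reaction and for a further one of its class?

The step drawn here, read from left to right, is an uncatalysed transfer of two hydrogens from an alcohol to an imine.

H3-C9 and H1-N4 have to be made, and H3-C3 and O1-H1 have to be broken. C3-O1 rises to a double bond, and C9-N4 drops to a single bond. Six atoms carry all of these changes: C3, O1, H1, H3, N4 and C9.

The alcohol `[CH3:3][OH:1]` is methanol. Its carbon C3 carries three hydrogens, H3 and two further ones, and its oxygen O1 carries the one hydrogen H1. C3 and O1 are directly bonded, so the two hydrogens that the alcohol gives up sit on neighbouring atoms.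

The imine `[CH2:9]=[N:4]C(C)C` has its double bond between C9 and N4. C9 is a methylene end: it carries two hydrogens and no carbon group. N4 carries an isopropyl group, bonded through the central carbon of that group, and it bears no hydrogen. C9 and N4 are directly bonded, so the two atoms that take up the hydrogens are neighbours as well.

The pairing is as follows. H1 leaves oxygen O1 and ends on nitrogen N4, and H3 leaves carbon C3 and ends on carbon C9. Neither molecule carries a formal charge. The two further hydrogens on C3, the two on C9 and the whole isopropyl group stay where they are drawn. The two heavy-atom frameworks stay separate, and hydrogens are the only atoms that change partners.

What is new stands in the two products. The alcohol has become formaldehyde, `[CH2:3]=[O:1]`, in which O1 bears no hydrogen and C3 keeps two. The imine has become the secondary amine `[CH3:9][NH:4]C(C)C`, in which N4 bears the former H1 and C9 is now a methyl group that holds the former H3.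

Both barriers count from the separated molecules, at B3LYP-D3(BJ)/def2-SVP, with geometries and harmonic frequencies of that level, as ideal gases at 298.15 K and 1 atm each; in this class two molecules meet at the saddle point. The Gibbs free energy of activation is the electronic barrier plus the changes in zero-point energy and thermal enthalpy, plus the entropy term, which is minus the temperature times the change in entropy. The barrier goes from 18.3 kcal/mol in electronic energy to 29.1 kcal/mol in free energy: by +10.8 kcal/mol. Two molecules become one unit at the saddle point, so free motion turns into vibration: the entropy term alone comes to +13.2 kcal/mol. Over 76 counted reactions of the class: a median of +10.6 kcal/mol, +10.0 kcal/mol to +12.3 kcal/mol for four in five; here it lies inside that range. What to try on a further reaction of the class: add 10.6 kcal/mol, allow a margin of 1.7 kcal/mol; at least four cases in five stayed inside that. Here: 18.3 kcal/mol plus 10.6 kcal/mol makes 28.9 kcal/mol, against 29.1 kcal/mol computed: 0.2 kcal/mol apart, inside the margin.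

How often such an estimate holds was counted on some computed cases of the class; for further cases it may hold less often.

This step's electronic barrier is better taken from ωB97M-V/def2-TZVP, which on the same geometries gives 30.1 kcal/mol.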